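`C[C@@H]1[C@@H](S(C)(=O)=O)[C@@:9]2(C)[N:6]=[N:5][C@@H:2]1[N:8]=[N:4]2>>C[C@@H]1[C@@H](S(C)(=O)=O)[C:9](C)=[N:6][N:5]=[CH:2]1.[N:8]#[N:4]`

`C[C@H]1[C@H](C=O)[C@:9]2(C)[N:6]=[N:5][C@H:2]1[N:8]=[N:4]2>>C[C@H]1[C@H](C=O)[C:9](C)=[N:6][N:5]=[CH:2]1.[N:8]#[N:4]`

The two reactions shown share their class: either one, taken from left to right as drawn, is a retro-Diels-Alder loss of dinitrogen from the bridged adduct of an azine and an alkene or allene.

One group separates the two structures: the methylsulfonyl member carries a methylsulfonyl group on a ring carbon, and the formyl member carries a formyl group on that same carbon. On the left-hand side of each reaction stands one bicyclic molecule whose bridgehead atoms C9 and C2 are linked by three bridges of two atoms each: N6 and N5, N4 and N8, and two ring carbons. On the right-hand side stand two molecules: a six-membered ring of C9, N6, N5, C2 and the two ring carbons, and dinitrogen, made up of N4 and N8. For both members the bonds C9-N4 and N8-C2 are gone on the right-hand side. The right-hand side has double bonds at C9-N6 and C2-N5, where the left-hand side has single bonds, and a triple bond at N4-N8, where the left-hand side has a double bond; N5-N6 drops to a single bond. The changed group stands, on both sides, on the ring carbon bonded to C9. That places it next to C9, an atom whose bonds change, and on none of the atoms whose bonds change. The other ring carbon, which bears a methyl group, is the one bonded to C2.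

The structures of reactants and products were optimised once, in the gas phase, and both media use them; what is compared throughout is the electronic reaction energy at B3LYP-D3(BJ)/def2-SVP; right-hand side less left-hand side, taken between the separate, relaxed molecules of the two sides: that is either member's reaction energy; two reaction energies within 1.0 kcal/mol of each other are too close to call; otherwise the more negative one is named as the lower.

The reaction energies in the gas phase are -34.4 kcal/mol (the methylsulfonyl member) and -32.3 kcal/mol (the formyl member); the difference comes to 2.1 kcal/mol, and the lower value belongs to the methylsulfonyl member.

In a conductor-like polarizable continuum model of toluene the reaction energy of the methylsulfonyl member is -34.8 kcal/mol and that of the formyl member -32.4 kcal/mol; the difference comes to 2.4 kcal/mol, and the lower value belongs to the methylsulfonyl member.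

The difference, the formyl member's reaction energy less the methylsulfonyl member's, is itself a reaction energy: that of a formal exchange, the formyl member's reaction run forwards and the methylsulfonyl member's run backwards.

On going from the gas phase to the conductor-like model of toluene the reaction energy of the methylsulfonyl member shifts by -0.4 kcal/mol, the one of the formyl member by -0.1 kcal/mol; that takes the difference from +2.1 kcal/mol to +2.4 kcal/mol: a change of 0.3 kcal/mol.

For this class the count runs over 416 pairs, which draw on 385 reactions: signs aside, the median is 1.3 kcal/mol for a reaction energy's shift and 0.2 kcal/mol for a difference's change, and 0.4 kcal/mol bounds the change in eight pairs out of ten; 191 pairs can be ranked in the gas phase, and in the conductor-like model of toluene the ranking is unchanged in 179, reversed in none and lost, as too close, in 12; this pair was itself counted for the class.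

In the case of one more pair from this class, take the difference as it stands in the gas phase and use that value in the conductor-like model of toluene: eight pairs out of ten stay within 0.4 kcal/mol; of the 191 ranked pairs the ranking survives in 179; one reaction energy alone shifts by 1.3 kcal/mol in the median, at least double the 0.2 kcal/mol of a difference; whether the continuum model is right in itself, these counts do not say.

In this pair the difference changes by 0.3 kcal/mol, within the rule's 0.4 kcal/mol; the ranking is the same both times: the methylsulfonyl member lies lower in the gas phase and in the conductor-like model of toluene.

How often such an estimate holds was counted on some computed cases of the class; for further cases it may hold less often.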